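In `C[N-:9][N+:6]#[C:1]c1ccc(F)cc1` the reacting carbon C1 carries the fluorophenyl ring and is drawn with a triple bond to N6. N6 bears the formal positive charge. Its neighbour N9 bears the formal negative charge and a methyl group. The second molecule, `Br[C:7]#[CH:5]`, is an alkyne whose carbon C7 carries bromine and whose carbon C5 carries a hydrogen atom. The product `C[n:9]1[n:6][c:1](-c2ccc(F)cc2)[cH:5][c:7]1Br` is a five-membered ring with two adjacent nitrogen atoms, in which bromine stands on the carbon next to the methylated nitrogen.

Two bonds form in the step: C1-C5 is a new bond between the aryl-bearing carbon and the unsubstituted alkyne end, and N9-C7 is a new bond between the methylated nitrogen and the brominated carbon. At the saddle point the reacting atoms form a ring of five atoms: C1, N6, N9, C7 and C5.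

The saddle point and the minima on both sides were optimised at B3LYP-D3(BJ)/def2-SVP in the gas phase. Every other level considered below is a single point on those structures. Two questions remain open for this case. By how much does the barrier differ when each of the other levels replaces the one used for the optimisation? And how high is the barrier at each of them?

A convention comes before any energy: what follows is electronic energy at B3LYP-D3(BJ)/def2-SVP in the gas phase wherever nothing else is named, with each barrier counted from the separated molecules.

The shifts are taken level by level, beginning with the single points in the small basis sets. Set against B3LYP-D3(BJ)/def2-SVP, M06-2X/6-31G(d)//B3LYP-D3(BJ)/def2-SVP raises the barrier, counted from the separated molecules, by 2.0 kcal/mol, both in electronic energy in the gas phase. Set against B3LYP-D3(BJ)/def2-SVP, PBE0-D3(BJ)/def2-SVP//B3LYP-D3(BJ)/def2-SVP moves the barrier, counted from the separated molecules, by 0.2 kcal/mol, which counts as about the same, both in electronic energy in the gas phase. For the same functional in the triple-zeta basis set, set against B3LYP-D3(BJ)/def2-SVP, PBE0-D3(BJ)/def2-TZVP//B3LYP-D3(BJ)/def2-SVP raises the barrier, counted from the separated molecules, by 1.6 kcal/mol, both in electronic energy in the gas phase. The two remaining levels use that triple-zeta basis set as well. Set against B3LYP-D3(BJ)/def2-SVP, ωB97M-V/def2-TZVP//B3LYP-D3(BJ)/def2-SVP raises the barrier, counted from the separated molecules, by 3.3 kcal/mol, both in electronic energy in the gas phase. Set against B3LYP-D3(BJ)/def2-SVP, ωB97X-D/def2-TZVP//B3LYP-D3(BJ)/def2-SVP raises the barrier, counted from the separated molecules, by 5.2 kcal/mol, both in electronic energy in the gas phase.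

As to the barriers themselves, in the same order of levels, the barrier in electronic energy above the separated molecules in the gas phase, always with the saddle point and the minima on both sides as optimised at B3LYP-D3(BJ)/def2-SVP, comes to 3.3 kcal/mol at B3LYP-D3(BJ)/def2-SVP, 5.3 kcal/mol at M06-2X/6-31G(d), 3.1 kcal/mol at PBE0-D3(BJ)/def2-SVP, 4.9 kcal/mol at PBE0-D3(BJ)/def2-TZVP, 6.7 kcal/mol at ωB97M-V/def2-TZVP and 8.5 kcal/mol at ωB97X-D/def2-TZVP.

The reaction energies form a separate matter, since they relate the two reactants to the ring product. The optimisation's own level yields a reaction energy of -117.2 kcal/mol in electronic energy between the separate, relaxed molecules of the two sides at B3LYP-D3(BJ)/def2-SVP in the gas phase. The single points then supply a reaction energy of -123.3 kcal/mol in electronic energy between the separate, relaxed molecules of the two sides at M06-2X/6-31G(d)//B3LYP-D3(BJ)/def2-SVP in the gas phase. Next stands a reaction energy of -127.9 kcal/mol in electronic energy between the separate, relaxed molecules of the two sides at PBE0-D3(BJ)/def2-SVP//B3LYP-D3(BJ)/def2-SVP in the gas phase. With the triple-zeta basis set the computed value is a reaction energy of -121.2 kcal/mol in electronic energy between the separate, relaxed molecules of the two sides at PBE0-D3(BJ)/def2-TZVP//B3LYP-D3(BJ)/def2-SVP in the gas phase. The fifth entry is a reaction energy of -119.2 kcal/mol in electronic energy between the separate, relaxed molecules of the two sides at ωB97M-V/def2-TZVP//B3LYP-D3(BJ)/def2-SVP in the gas phase. The series closes with a reaction energy of -117.5 kcal/mol in electronic energy between the separate, relaxed molecules of the two sides at ωB97X-D/def2-TZVP//B3LYP-D3(BJ)/def2-SVP in the gas phase.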